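Start with what is drawn. The reactant `C/[CH:1]=[CH:7]/[O:9][C:4](N)=[O:5]` is an enol carbamate. C1 carries a methyl group and the hydrogen H1, and it is doubly bonded to C7. C7 carries one hydrogen and the oxygen O9. O9 leads on to the carbonyl carbon C4, which bears an amino group and the carbonyl oxygen O5. The products are propyne, `C#CC`, and carbamic acid, `NC(=O)O`.

The bookkeeping is short. O5-H1 forms. C1-H1 breaks. C7-O9 breaks. The carbon-carbon double bond of the reactant is drawn as a triple bond in propyne, and within the carbamate the two oxygens swap roles: O9 ends up as the carbonyl oxygen and O5 as the hydroxyl oxygen. Counting round H1, C1, C7, O9, C4 and O5 gives a ring of six reacting atoms.

What would one expect from this alone? The forecaster pictured a single pass through that ring, with one saddle point and no intermediate expected. It reasoned that the hydrogen to be removed is vinylic and would be tightly held. It also reasoned that the departing oxygen leaves from an unsaturated carbon, so that positive character there should be of poor help. The forecaster thought the amino group would make O5 a keener taker of the hydrogen, yet it still expected a tall barrier. Because positive character at C7 should be unwelcome, the forecaster expected the hydrogen transfer to run in front of the loosening of the bond to oxygen. The forecaster judged the reaction to be energy-consuming and therefore expected a transition state on the product side.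

Now to the path itself, with two conventions stated at the outset. For all that follows, energies are given in electronic energy at B3LYP-D3(BJ)/def2-SVP in the gas phase, unless something else is named, and a barrier is counted from the minimum at the reactant end of the path. Also, the bond orders are of Wiberg's kind, in the IAO basis and the charges are IAO charges.

The place to look at the reactant end is the gap between O5 and H1, alongside the two bonds that are to go: 1% into the stretch of the path in which the bonds change, the electronic energy at B3LYP-D3(BJ)/def2-SVP in the gas phase stands at 14.1 kcal/mol above the minimum at the reactant end of the path; O5-H1 is 1.75 Å long (bond order 0.05), C1-H1 is 1.08 Å long (0.87), C7-O9 is 1.44 Å long (0.96).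

How high is the top? The calculation gives a barrier of 54.9 kcal/mol in electronic energy above the minimum at the reactant end of the path at B3LYP-D3(BJ)/def2-SVP in the gas phase, and on the same geometries it gives a barrier of 55.6 kcal/mol in electronic energy above the minimum at the reactant end of the path at ωB97M-V/def2-TZVP//B3LYP-D3(BJ)/def2-SVP in the gas phase. On the height, the blind forecast of 52.0 kcal/mol for the barrier in electronic energy above the minimum at the reactant end of the path at B3LYP-D3(BJ)/def2-SVP in the gas phase came out 2.9 kcal/mol too low.

Where on the way does that top lie? According to the calculation, the transition state comes at 54% of the stretch of the path in which the bonds change. On its position, the blind forecast that the transition state would be late holds: judged by how far the bond changes have come, the transition state is late.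

Next comes the question of sequence among the three bonds. For the two bonds to the hydrogen, C1-H1 and O5-H1 are about equally far along at the transition state. Their midpoints can be set side by side: C1-H1 is half changed at 50% of the stretch of the path in which the bonds change, and C7-O9 is half changed at 50% of that stretch. On the sequence, the blind forecast that C1-H1 would change before C7-O9 along the path stays open: the calculation does not settle it.

Is there any resting place between the two ends? On the shape of the path, the forecast that the path would run in one stage holds: the path has a single stage.

What remains is the product end, where the thing to check is how the hydrogen sits on O5 and how the two fragments stand apart at C7 and O9: 99% into the stretch of the path in which the bonds change, the electronic energy at B3LYP-D3(BJ)/def2-SVP in the gas phase stands at 40.3 kcal/mol above the minimum at the reactant end of the path; O5-H1 is 0.99 Å long (bond order 0.76), C1-H1 is 1.91 Å long (0.07), C7-O9 is 2.28 Å long (0.07).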